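`CC(C)/[CH:1]=[S+:7]/[O-:5].C1CC1[C:2]#[CH:6]`

In `CC(C)/[CH:1]=[S+:7]/[O-:5]` an isopropyl group and a hydrogen sit on C1, and C1 is joined by a double bond to S7, which in turn carries O5. As drawn, the formal positive charge stands on S7 and the formal negative charge on O5. The other partner is a terminal alkyne, with a triple bond joining C2 and C6 and a hydrogen on C6. The group on C2 is the one change in the pair: a cyclopropyl ring in `[CH:6]#[C:2]C1CC1` and a methyl group in `[CH:6]#[C:2]C`. That group therefore stands directly on an atom that gains a bond. Two new bonds form, C1-C2 and O5-C6, and a ring of five atoms closes. In the drawn product, S7 is bound to C1 and O5, the C1-S7 double bond has become a single bond, and a double bond joins C2 to C6.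

The forecaster inferred from this orientation that O5-C6 would lead and that positive charge would build on C2. The forecaster thought that the bent ring bonds of a cyclopropyl group would donate into such a centre, and that a methyl group would offer only weak donation. The forecaster judged that the ring could turn away from the isopropyl group at small cost. The forecaster expected the cyclopropyl member to have the lower barrier, by a gap typical of exchanging a weak donor for a moderate one on C2.

The level is ωB97M-V/def2-TZVP//B3LYP-D3(BJ)/def2-SVP in the gas phase and the energies are given in electronic energy, unless something else is named; a barrier is counted from the separated molecules. The blind forecast that the cyclopropyl member would have the lower barrier holds: the barrier in electronic energy above the separated molecules at ωB97M-V/def2-TZVP//B3LYP-D3(BJ)/def2-SVP in the gas phase for the methyl member, 24.5 kcal/mol, is higher than that for the cyclopropyl member, 23.4 kcal/mol. On the size of the gap, the blind forecast of 2.0 kcal/mol for the gap by which the cyclopropyl member would lie below the other, both barriers taken in electronic energy above the separated molecules at ωB97M-V/def2-TZVP//B3LYP-D3(BJ)/def2-SVP in the gas phase, came out 0.9 kcal/mol too large, which counts as a hit. Stated from one member to the other, the barrier in electronic energy above the separated molecules at ωB97M-V/def2-TZVP//B3LYP-D3(BJ)/def2-SVP in the gas phase of the cyclopropyl member lies 1.1 kcal/mol below that of the methyl member.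

The transition states come next, and bond orders are Wiberg bond orders in the IAO basis and charges are IAO charges, at B3LYP-D3(BJ)/def2-SVP. The varied group sits on C2. The bonds to ask about are therefore C1-C2, at that carbon, and O5-C6, at its neighbour. C1-C2 and O5-C6 are about equally far along at the transition state of the cyclopropyl member, and at the transition state of the methyl member, C1-C2 and O5-C6 are about equally far along. On the position along the path, the transition state is early in both members. Across the pair, the two members are about the same in the share of its change in bond order that C1-C2 has made, the share of its change in bond order that O5-C6 has made, the charge on C1, the charge on O5, the charge on C2 and the charge on C6, all at the transition state.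

The step ends at the ring `CC(C)[C@H]1SOC=C1C1CC1` for cyclopropyl and `CC1=COS[C@H]1C(C)C` for methyl. The reaction energy in electronic energy between the separate, relaxed molecules of the two sides at ωB97M-V/def2-TZVP//B3LYP-D3(BJ)/def2-SVP in the gas phase for the methyl member, -50.9 kcal/mol, and that for the cyclopropyl member, -51.8 kcal/mol, are about the same. The optimised geometries carry energies of their own: the barrier in electronic energy above the separated molecules at B3LYP-D3(BJ)/def2-SVP in the gas phase for the cyclopropyl member, 12.7 kcal/mol, is lower than that for the methyl member, 13.8 kcal/mol.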